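Student: When these two molecules join into a ring, how do I follow what happens to the bonds along the way?

Start with what the drawings show. One partner is `C/[CH:2]=[N+:6](/C)[O-:1]`. Its carbon C2 carries a hydrogen and a methyl group and is drawn with a double bond to N6. N6 bears a methyl group and a formal positive charge, and next to it sits O1 with a formal negative charge. The other partner is `C[C:5]([N+](=O)[O-])=[CH2:4]`. Here C4 is a methylene end, drawn with a double bond to C5, and C5 carries both a methyl group and a nitro group. The product is `C[C@@H:2]1[N:6](C)[O:1][C@@:5](C)([N+](=O)[O-])[CH2:4]1`, a ring of five atoms as drawn, in which the formal charges on N6 and O1 are gone.

Now compare the two sides. C2-C4 forms, and O1-C5 forms. C2-N6 drops to a single bond, and C4-C5 drops to a single bond as well. At the transition state the reacting atoms form a ring of five atoms, and its shape is endo.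

That leaves several things open. Where on the path does the transition state lie? How high is it? How long are the two new bonds there? And do these two bonds change as a pair or one by one?

Two conventions are needed for the answers. For the energies, the level is B3LYP-D3(BJ)/def2-SVP in the gas phase and the energies are given in electronic energy, unless something else is named; a barrier is counted from the complex of the two partners. For the bonds, by bond order is meant the Wiberg bond order in the IAO basis, by charge the IAO charge.

Walk from the reactant end toward the top of the path, and keep your eye on the two gaps that have to close: the one between the carbon atoms C2 and C4, and the one between the oxygen O1 and the substituted carbon C5. In the calculation, at 42% of the stretch of the path in which the bonds change the electronic energy at B3LYP-D3(BJ)/def2-SVP in the gas phase is 12.1 kcal/mol above the complex of the two partners, with C2-C4 at 2.06 Å (bond order 0.47), O1-C5 at 2.23 Å (0.25). This point is the saddle point itself, and the climb to it is a 12.1 kcal/mol barrier in electronic energy above the complex of the two partners at B3LYP-D3(BJ)/def2-SVP in the gas phase. A second energy on the same geometry comes out as a 16.7 kcal/mol barrier in electronic energy above the complex of the two partners at ωB97M-V/def2-TZVP//B3LYP-D3(BJ)/def2-SVP in the gas phase.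

Put the two lengths and the two bond orders of that point side by side and you are at the question of sequence. As the computed path has it, along the path C2-C4 changes before O1-C5.

What remains is the product end. Look again at the same two contacts, and at where the energy stands against the starting complex once the ring is closed: at 98% of the stretch of the path in which the bonds change the electronic energy at B3LYP-D3(BJ)/def2-SVP in the gas phase is 14.1 kcal/mol below the complex of the two partners, with C2-C4 at 1.57 Å (bond order 0.95), O1-C5 at 1.53 Å (0.87).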